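The bonds at stake can be read from the drawn reaction, `C/[C:4](C1CC1)=[S+:9]\[O-:3].COC(=O)[CH:8]=[CH2:6]>>COC(=O)[C@H:8]1[C@@:4](C)(C2CC2)[S:9][O:3][CH2:6]1`. C4-C8 forms and O3-C6 forms. C4-S9 drops to a single bond, and C8-C6 drops to a single bond. S9-O3 is drawn single on both sides of the arrow.

Take the sulfur-bearing partner, `C/[C:4](C1CC1)=[S+:9]\[O-:3]`. C4 carries a methyl group and a cyclopropyl group, and its double bond runs to S9. S9 bears a formal positive charge and is joined to O3, which bears a formal negative charge. The chain C4, S9, O3 thus offers two ends, C4 and O3. In the other partner, `COC(=O)[CH:8]=[CH2:6]`, C8 carries the ester group and one hydrogen, and C6 is the methylene end of the double bond. That double bond offers two ends as well, and each end of the chain has to meet one of them. C4 meets C8, the carbon with the ester group, and O3 meets C6, the methylene carbon.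

The product, `COC(=O)[C@H:8]1[C@@:4](C)(C2CC2)[S:9][O:3][CH2:6]1`, is a saturated ring of five atoms, which runs C4, S9, O3, C6, C8 and back to C4. It bears no formal charges. S9 is left with two single bonds, one to C4 and one to O3. C4 has four different neighbours: the methyl group, the cyclopropyl group, S9 and C8. C8 also has four different neighbours: hydrogen, the ester group, C4 and C6. Both carbons are stereocentres, and the two substituted carbons stand side by side in the ring. The methyl, cyclopropyl and ester groups take no part in the bond changes as drawn.

At the saddle point the reacting atoms form a ring of five atoms, and the shape is endo, with the ester carbonyl group s-cis to the reacting C8-C6 double bond. How high is that saddle point?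

No structure was relaxed in a solvent: each number there rests on single points at the gas-phase geometries and is set against the gas phase; energies are electronic, at B3LYP-D3(BJ)/def2-SVP, the barrier counted from the complex of the two partners; 0.5 kcal/mol or less counts as about the same. For this step the calculation gives a barrier of 15.0 kcal/mol in the gas phase. With the conductor-like model, acetonitrile raises the barrier by 1.2 kcal/mol; toluene raises it by 0.6 kcal/mol. With SMD, acetonitrile raises the barrier by 1.0 kcal/mol; toluene raises it by 0.6 kcal/mol. Which of the two continuum models is used, the conductor-like one or SMD, moves the barrier by no more than 0.5 kcal/mol for either solvent. By charge is meant the IAO charge. The labelled atoms are, as drawn, C4 with its methyl and cyclopropyl groups, S9, O3, the ester-bearing C8 and the methylene carbon C6; at them C4-C8 and O3-C6 form, C4-S9 drops to a single bond and C8-C6 drops to a single bond. The labelled atoms bear 0.53 e less charge, whatever its sign, at the transition state than at the reactant end of the path. In every 100 steps computed alike whose labelled atoms bear over 0.10 e less charge, signs aside, at the transition state, acetonitrile in the conductor-like model lowers the barrier in 31, raises it in 34 and leaves it about the same in 35: this step belongs to the 34 with the higher barrier; in SMD acetonitrile raises this step's barrier. A basis as small as def2-SVP describes oxidised sulfur poorly. B3LYP-D3(BJ)/def2-SVP puts this step's gas-phase barrier too low: on the same geometries ωB97M-V/def2-TZVP gives 23.4 kcal/mol.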